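Here is the problem as it is set. We are given one step, `N/[CH:7]=[C:1](/N)[C:6](=O)[CH2:9]O>>N[C@@H:7]([C:1](N)=[C:6]=O)[CH2:9]O`, and we are asked how high its barrier is and where its transition state stands between the two sides. On the convention: what follows is electronic energy at B3LYP-D3/TZVP in the gas phase wherever nothing else is named, with each barrier counted from the reactant as the data set optimised it on its own. The energies are the RGD1 data set's own, at B3LYP-D3/TZVP; the set assigned the saddle point to this reaction with a trained classifier and reports no path followed from it at a DFT level; bond orders and charges are ours, at B3LYP-D3(BJ)/def2-SVP on the data set's geometries.

Let us read the structures. In the reactant, C9 is the hydroxymethyl carbon and it is bonded to the carbonyl carbon C6. C6 is bonded to C1, which bears an amino group, and C1 is double-bonded to C7, which bears the other amino group. In the product, C9 is bonded to C7, and C6 is drawn with two double bonds, one to oxygen and one to C1. As drawn, C9-C7 forms, and C9-C6 breaks. Beside these, C6-C1 rises to a double bond and C1-C7 drops to a single bond. The reacting atoms C9, C6, C1 and C7 form a ring of four atoms at the saddle point.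

What would one expect for the geometry from the structures alone? The forecaster pictured C9 held between C6 and C7 by two long partial bonds of like length. It reasoned that the breaking bond should stay the shorter of the two because the cumulated system would not yet be complete. For the new bond, the blind forecast of 2.20 Å for C9-C7 at the transition state came out 0.03 Å too short, which counts as a hit. For the old bond, the forecast of 2.15 Å for C9-C6 came out 0.02 Å too long, which counts as a hit. The calculation places the migrating carbon with lengths of 2.23 Å for C9-C7 and 2.13 Å for C9-C6.

Next we ask how much bonding those distances carry. A word on the measures we use: the bond orders are of Wiberg's kind, in the IAO basis and the charges are IAO charges, at B3LYP-D3(BJ)/def2-SVP on the data set's geometries. At the saddle point the calculation gives a bond order of 0.35 for C9-C7 at the transition state and a bond order of 0.36 for C9-C6. On the share of change each has made: C9-C7 stands at 35% of its change in bond order, and C9-C6 stands at 63% of its change in bond order. For the pair, the two forming and breaking bonds have made 49% of their change in bond order on average. On the position asked for, the transition state is central. The carbon backbone of the ring shows a bond order of 1.51 for C6-C1 at the transition state and a bond order of 1.07 for C1-C7.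

Now the height. The forecaster reasoned that the amino-bearing C7 could accept the migrating carbon. It thought, probably mistakenly since an amino substituent usually destabilises a ketene, that the amino group on C1 could steady the new cumulated system. Against that, the forecaster argued that a saturated carbon with only a hydroxyl group would have no means of spreading its two partial bonds. It also expected the product to lie above the reactant, so the barrier should be that of a demanding thermal shift. The calculation gives a barrier of 68.4 kcal/mol in electronic energy at B3LYP-D3/TZVP in the gas phase (above the reactant as the data set optimised it on its own). On that number, the blind forecast of 48.0 kcal/mol for the barrier in electronic energy at B3LYP-D3/TZVP in the gas phase (above the reactant as the data set optimised it on its own) came out 20.4 kcal/mol too low.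

How do the two sides stand against each other? The calculation gives a reaction energy of 19.5 kcal/mol in electronic energy at B3LYP-D3/TZVP in the gas phase (between the molecules of the two sides, each as the data set optimised it on its own). For the way back it gives a reverse barrier of 48.8 kcal/mol in electronic energy at B3LYP-D3/TZVP in the gas phase (above the product as the data set optimised it on its own).

The answer: a barrier of 68.4 kcal/mol in electronic energy at B3LYP-D3/TZVP in the gas phase (above the reactant as the data set optimised it on its own); a central transition state.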